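Let us start with what the two paths share: one five-membered ring, `CN(C)C(=O)[C:6]1=[CH:2][CH:3]=[CH:5][C@@H:7]1[SiH:9](C)C`, drawn with two double bonds. We read its atoms off the board. C7 is the saturated ring carbon and carries the silyl group through Si9, and C6 beside it carries the dimethylamide group. The ring runs on from C6 through C2 and C3 to C5, and C5 is bonded to C7. C6-C2 and C3-C5 are the two drawn double bonds.

In both paths Si9-C7 breaks, and silicon moves to a ring neighbour of C7. C7 has exactly two ring neighbours, and there lies the fork.

Path 1 takes silicon to C5, the neighbour that bears hydrogen: `CN(C)C(=O)[C:6]1=[CH:2][CH:3]=[CH:5][C@@H:7]1[SiH:9](C)C>>CN(C)C(=O)[C:6]1=[CH:7][C@@H:5]([SiH:9](C)C)[CH:3]=[CH:2]1`. Here Si9-C5 forms, C7-C6 and C3-C2 each rise to a double bond, and C5-C3 and C2-C6 each drop to a single bond.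

Path 2 takes silicon to C6, the neighbour that bears the dimethylamide group: `CN(C)C(=O)[C:6]1=[CH:2][CH:3]=[CH:5][C@H:7]1[SiH:9](C)C>>CN(C)C(=O)[C@:6]1([SiH:9](C)C)[CH:2]=[CH:3][CH:5]=[CH:7]1`. Here Si9-C6 forms, C7-C5 and C2-C3 each rise to a double bond, and C6-C2 and C3-C5 each drop to a single bond. C6 then holds both the silyl group and the dimethylamide group. The reactants drawn for the two paths are mirror images, but either enantiomer can take either path.

How far has the new silicon-carbon bond come at each saddle point? How high is each barrier? Which path does the calculation favour?

We take the saddle points in turn, and for all that follows, the charges are IAO charges and the bond orders are of Wiberg's kind, in the IAO basis, at B3LYP-D3(BJ)/def2-SVP. Following silicon toward C5 in the calculation, we find that Si9-C5 has made 49% of its change in bond order at the transition state of path 1. For the two bonds at silicon, at the transition state of path 1, Si9-C7 and Si9-C5 are about equally far along. On the way to C6, Si9-C6 has made 47% of its change in bond order at the transition state of path 2. Placing each saddle point along its path, the transition state is central in both paths.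

Now for the heights. Energies are given in electronic energy at ωB97M-V/def2-TZVP//B3LYP-D3(BJ)/def2-SVP in the gas phase, unless something else is named, and a barrier is counted from the reactant at its lowest located minimum. We write both saddle points on the board, and from path 1 to path 2 the barrier in electronic energy above the reactant at its lowest located minimum at ωB97M-V/def2-TZVP//B3LYP-D3(BJ)/def2-SVP in the gas phase goes up by 1.6 kcal/mol, from 13.2 kcal/mol to 14.8 kcal/mol. For the verdict, path 1 is favoured over path 2, of the paths computed.

What sets the two saddle points apart? Setting the departing end side by side, the two paths are about the same in the share of its change in bond order that Si9-C7 has made, the charge on Si9 and the charge on C7, all at the transition state. We turn to the arriving end, a different atom on each path. We write down C5 with a charge of -0.23 e at the transition state of path 1, and beside it C6 with a charge of -0.15 e at the transition state of path 2.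

What about the two products? The reaction energy in electronic energy between the separate, relaxed molecules of the two sides at ωB97M-V/def2-TZVP//B3LYP-D3(BJ)/def2-SVP in the gas phase on path 1, 2.2 kcal/mol, and that on path 2, 1.8 kcal/mol, are about the same.

We close the board with a second pair of barriers, and the barrier in electronic energy above the reactant at its lowest located minimum at B3LYP-D3(BJ)/def2-SVP in the gas phase on path 2, 17.3 kcal/mol, is higher than that on path 1, 15.5 kcal/mol.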